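Before anything else, read the groups off the drawing: `C[CH:2](C)[CH3:8].NO[N:1]=[CH2:5]>>C[C:2](C)=[CH2:8].NO[NH:1][CH3:5]`. What sits on the reacting atoms? On the left you have `C[CH:2](C)[CH3:8]`. Its C2 carries two methyl groups besides H2 and C8, and C8 is itself a methyl carbon, with H8 among its three hydrogens. The partner is `[CH2:5]=[N:1]ON`. There N1 is doubly bonded to C5, a methylene end, and N1 also carries an oxygen, which in turn carries an amino group.

Which bonds have to change? Compare the two sides of the arrow. H2 leaves C2 and ends up on N1, and H8 leaves C8 and ends up on C5. So C2-H2 and C8-H8 break, while H2-N1 and H8-C5 form. C2-C8 rises to a double bond and C5-N1 drops to a single bond, and that gives you `[CH2:8]=[C:2](C)C` and `[CH3:5][NH:1]ON`. At the transition state the reacting atoms form a ring of six atoms: C2, H2, N1, C5, H8 and C8.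

What would you reason from the structures alone? Here is what a forecaster thought with no number in hand. The forecaster reasoned that C2-H2 was the weakest C-H bond in the alkane. It expected the methyl groups to stabilise C2 as that bond stretched. It expected H8 to be held more tightly on its primary carbon. It thought C5 a less eager acceptor than N1, whose lone pair would pick up a hydrogen readily. The forecaster concluded that C2-H2 would change before C8-H8. It pictured a path in two stages: H2 would go over to N1, and then H8 would go to C5 as the carbon-carbon double bond closed. The forecaster weighed the bonds lost against the bonds gained and expected a central transition state. It also guessed a barrier, reasoning that an alkane would be a poor hydrogen donor.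

Now follow the atoms from the reactant end. What follows is electronic energy at B3LYP-D3(BJ)/def2-SVP in the gas phase wherever nothing else is named, with each barrier counted from the complex of the two partners. Bond orders are Wiberg bond orders in the IAO basis.

What do you watch? Four bonds: the two new ones, H8-C5 and H2-N1, and the two old ones, C8-H8 and C2-H2. Take the first stop on the stretch in which they change. 1% into the stretch of the path in which the bonds change, the electronic energy at B3LYP-D3(BJ)/def2-SVP in the gas phase stands at 14.9 kcal/mol above the complex of the two partners; H8-C5 is 2.08 Å long (bond order 0.03), H2-N1 is 1.79 Å long (0.07), C8-H8 is 1.10 Å long (0.94), C2-H2 is 1.09 Å long (0.87).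

Keep those four distances in mind and go on to the top of the climb. Where along the stretch does it lie? The transition state comes at 62% of the stretch of the path in which the bonds change. How high is it? The calculation gives a barrier of 49.3 kcal/mol in electronic energy above the complex of the two partners at B3LYP-D3(BJ)/def2-SVP in the gas phase. Right beside that figure stands a barrier of 57.3 kcal/mol in electronic energy above the complex of the two partners at ωB97M-V/def2-TZVP//B3LYP-D3(BJ)/def2-SVP in the gas phase. Taking the height, the blind forecast of 45.0 kcal/mol for the barrier in electronic energy above the complex of the two partners at B3LYP-D3(BJ)/def2-SVP in the gas phase lies 4.3 kcal/mol under the calculated value. And the place of the saddle point? The blind forecast that the transition state would be central holds: judged by how far the bond changes have come, the transition state is central.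

Now take the two bonds that leave carbon. Do C8-H8 and C2-H2 part one after the other? The forecast that C2-H2 would change before C8-H8 along the path does not hold: along the path C8-H8 and C2-H2 change together. C8-H8 is half changed at 60% of the stretch of the path in which the bonds change, and C2-H2 is half changed at 62% of that stretch. What about the two bonds that form, H8-C5 and H2-N1? H8-C5 is half changed at 60% of that stretch, and H2-N1 is half changed at 62% of that stretch. And the path as a whole? The blind forecast that the path would run in two stages does not hold: along the path the bonds change in one stage.

Walk on to the last stop you need, near the far edge of the stretch, and read the same four bonds again. 98% into the stretch of the path in which the bonds change, the electronic energy at B3LYP-D3(BJ)/def2-SVP in the gas phase stands at 26.0 kcal/mol above the complex of the two partners; H8-C5 is 1.10 Å long (bond order 0.89), H2-N1 is 1.03 Å long (0.86), C8-H8 is 1.88 Å long (0.06), C2-H2 is 1.86 Å long (0.05). The point at 98% of that stretch is not the path's end: its energy stands 16.8 kcal/mol above the minimum at the product end of the path. The calculation finds a reaction energy in electronic energy between the minima at the two ends of the path at B3LYP-D3(BJ)/def2-SVP in the gas phase that comes to 9.2 kcal/mol.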